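How high is the barrier of this step, and what does the number depend on?

Let us take it slowly and start with the drawing: `O=[N+]([O-])c1cccc(/[CH:1]=[CH:2]/[CH2:9][S:6][C:7]#[N:8])c1>>O=[N+]([O-])c1cccc([C@@H:1]([N:8]=[C:7]=[S:6])[CH:2]=[CH2:9])c1`. On the left, C1 carries the aromatic ring, which has a nitro group meta to C1, and C1 is double-bonded to C2. C2 is joined to the methylene carbon C9, and C9 carries S6. S6 is bonded to C7, and C7 is triple-bonded to N8. Comparing the two sides, the N8-C1 bond forms and the S6-C9 bond breaks. C9-C2 rises to a double bond, C2-C1 drops to a single bond, C7-S6 rises to a double bond, and N8-C7 drops from a triple to a double bond. At the transition state, the reacting atoms C1, C2, C9, S6, C7 and N8 form a ring of six atoms.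

As drawn, from left to right, this step is a [3,3]-sigmatropic rearrangement of an allylic cyanate or thiocyanate to an isocyanate or isothiocyanate.

From the structures alone, the forecaster reasoned that the transition state would give up part of the conjugation between the ring and the C2-C1 double bond. It reasoned that forming a bond to a benzylic carbon would add to the cost. The forecaster thought that losing this conjugation in the product would cost some stabilization. It argued that the isothiocyanate would be the more stable linkage and that a carbon-nitrogen bond would replace a weaker carbon-sulfur bond. It expected these gains to outweigh the loss, and it expected the step to end downhill.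

Now to the number. Unless something else is named, barriers are counted from the reactant at its lowest located minimum and given in electronic energy, in the gas phase, at ωB97M-V/def2-TZVP//B3LYP-D3(BJ)/def2-SVP. The calculation gives a barrier that comes to 27.1 kcal/mol above the reactant at its lowest located minimum, in electronic energy at ωB97M-V/def2-TZVP//B3LYP-D3(BJ)/def2-SVP in the gas phase. The blind forecast of 25.0 kcal/mol for the barrier in electronic energy above the reactant at its lowest located minimum at ωB97M-V/def2-TZVP//B3LYP-D3(BJ)/def2-SVP in the gas phase came out 2.1 kcal/mol too low.

A second zero is the minimum that the path itself reaches on the reactant side. From it the count yields a barrier that comes to 27.1 kcal/mol above the minimum at the reactant end of the path, in electronic energy at ωB97M-V/def2-TZVP//B3LYP-D3(BJ)/def2-SVP in the gas phase.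

Next, keep the structures and change the method: on the geometries optimised at B3LYP-D3(BJ)/def2-SVP, the saddle point's and those of the minima on both sides, the barrier in electronic energy above the reactant at its lowest located minimum in the gas phase comes to 18.5 kcal/mol at B3LYP-D3(BJ)/def2-SVP, 25.8 kcal/mol at M06-2X/6-311+G(d,p), 25.8 kcal/mol at ωB97X-D/6-311+G(d,p) and 27.1 kcal/mol at ωB97M-V/def2-TZVP. Set against the geometry's own level, from B3LYP-D3(BJ)/def2-SVP to M06-2X/6-311+G(d,p)//B3LYP-D3(BJ)/def2-SVP the barrier, counted from the reactant at its lowest located minimum, rises by 7.3 kcal/mol; both barriers are in electronic energy in the gas phase. Likewise, from B3LYP-D3(BJ)/def2-SVP to ωB97X-D/6-311+G(d,p)//B3LYP-D3(BJ)/def2-SVP the barrier, counted from the reactant at its lowest located minimum, rises by 7.3 kcal/mol; both barriers are in electronic energy in the gas phase.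

The continuum media come at the end of this survey. At B3LYP-D3(BJ)/def2-SVP, in electronic energy, a conductor-like polarizable continuum model of acetonitrile in place of the gas phase moves the barrier, counted from the reactant at its lowest located minimum, by 0.5 kcal/mol: the two values count as about the same. In the same comparison, at B3LYP-D3(BJ)/def2-SVP, in electronic energy, the SMD (solvation model based on density) continuum model of acetonitrile in place of the gas phase moves the barrier, counted from the reactant at its lowest located minimum, by 0.5 kcal/mol: the two values count as about the same. Turning to toluene, at B3LYP-D3(BJ)/def2-SVP, in electronic energy, a conductor-like polarizable continuum model of toluene in place of the gas phase moves the barrier, counted from the reactant at its lowest located minimum, by 0.3 kcal/mol: the two values count as about the same. And in the same way, at B3LYP-D3(BJ)/def2-SVP, in electronic energy, the SMD (solvation model based on density) continuum model of toluene in place of the gas phase moves the barrier, counted from the reactant at its lowest located minimum, by 0.3 kcal/mol: the two values count as about the same.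

Where does the step lead? The path ends with a 0.3 kcal/mol reaction energy between the minima at the two ends of the path, in electronic energy at ωB97M-V/def2-TZVP//B3LYP-D3(BJ)/def2-SVP in the gas phase. The geometries' own level gives a -5.6 kcal/mol reaction energy between the minima at the two ends of the path, in electronic energy at B3LYP-D3(BJ)/def2-SVP in the gas phase. The remaining count gives a -0.4 kcal/mol reaction energy between the reactant and the product, each at its lowest located minimum, in electronic energy at ωB97M-V/def2-TZVP//B3LYP-D3(BJ)/def2-SVP in the gas phase. The blind forecast of -3.0 kcal/mol for the reaction energy in electronic energy between the reactant and the product, each at its lowest located minimum at ωB97M-V/def2-TZVP//B3LYP-D3(BJ)/def2-SVP in the gas phase came out 2.6 kcal/mol too low.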